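The bonds at stake in `CC(C)(C)/[CH:8]=[CH:9]/C(=[OH+])[C:4](Cl)=[CH2:7]>>CC(C)(C)[C@H:8]1[CH2:7][C+:4](Cl)C(O)=[CH:9]1` are C7-C8, C7-C4 and C9-C8.

The step drawn here, read from left to right, is a Nazarov cyclisation.

Start with the reactant, `[CH2:7]=[C:4](Cl)C(=[OH+])/[CH:9]=[CH:8]/C(C)(C)C`: an open cation with a backbone of five carbons, running C7, C4, the carbonyl carbon, C9, C8, with the carbonyl carbon in the middle. The oxygen on that middle carbon carries a hydrogen and the formal positive charge, so this is a protonated ketone with an alkene arm on each side. C7 is a bare methylene end, double-bonded to C4. C4 carries the chlorine and is joined to the middle carbon. On the other arm, C9 carries one hydrogen and is double-bonded to C8, and C8 carries one hydrogen and the tert-butyl group. Across C9-C8 the tert-butyl group and the middle carbon are drawn trans. C7 and C8 are the two ends of the backbone, so the new bond joins end to end.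

C7-C8 forms, and it is the one new bond of the step. C7-C4 drops to a single bond. C9-C8 drops to a single bond. No bond breaks outright: each backbone carbon stays joined to its old neighbours.

What is new in `CC(C)(C)[C@@H:8]1[CH:9]=C(O)[C+:4](Cl)[CH2:7]1` is a five-membered carbon ring, closed by C7-C8. C7 is a ring methylene between C4 and C8. C8 is a stereocentre, drawn as one configuration, with its hydrogen and the tert-butyl group. C4 bears the chlorine and the formal positive charge. The oxygen is a neutral hydroxyl group on the middle carbon, and that carbon is double-bonded to C9.

B3LYP-D3(BJ)/def2-SVP, gas phase, for energies, geometries and harmonic frequencies alike; in this class one molecule passes through the saddle point, and both barriers count from the reactant at its lowest located minimum.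

Added here is the change in zero-point energy, the energy that a molecule's vibrations keep even at absolute zero.

A correction of -0.9 kcal/mol leads from 17.0 kcal/mol in electronic energy to 16.1 kcal/mol with zero-point energy.

133 reactions of the class are counted: their median correction is -0.8 kcal/mol, and four of five run from -1.0 kcal/mol to -0.5 kcal/mol.

What to try on a further reaction of the class: take off 0.8 kcal/mol, allow a margin of 0.3 kcal/mol; at least four cases in five stayed inside that.

For this reaction the median correction gives 16.2 kcal/mol, the computed barrier 16.1 kcal/mol: a gap of 0.1 kcal/mol, inside the margin.

How often such an estimate holds was counted on some computed cases of the class; for further cases it may hold less often.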